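Start from the two molecules as drawn. The first partner is `[O:5]=[C:2](O)O`, in which C2 bears two hydroxyl groups and a double bond to O5. The second partner is `N/[CH:1]=[CH:3]\O`, an alkene whose carbon C1 carries an amino group and whose carbon C3 carries a hydroxyl group. The product is `N[CH:1]1[O:5][C:2](O)(O)[CH:3]1O`, a ring of four atoms made up of C1, O5, C2 and C3.

Which bonds must change to get there? C2-C3 forms and O5-C1 forms. C3-C1 drops to a single bond, and C2-O5 drops to a single bond. All the substituents stay where they were, so C2 keeps both hydroxyl groups in the ring.

What would one expect from these structures alone? The forecaster reasoned that the amino group on C1 should push electron density onto C3. It thought that the hydroxyl group on C3 would oppose this only weakly, so C3 should be the attacking carbon. The forecaster judged C2 to be the carbon under attack, though it thought that the two hydroxyl groups there would dampen its appetite. The carbon-carbon bond was therefore expected to be made ahead of the carbon-oxygen bond, with O5 expected to swing onto C1 afterwards. The forecaster assumed that no intermediate would survive between the two events, yet it expected the single passage to show two distinct stages. On the height, the forecaster argued that the dampened carbonyl group, the lost conjugation of the alkene and the small ring should all cost energy, while the amino group should give some of it back. It expected the transition state to be central.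

Two conventions are needed for the walk along the path. For the energies, unless something else is named, an energy here is an electronic energy at B3LYP-D3(BJ)/def2-SVP in the gas phase, and a barrier is counted from the complex of the two partners. For the bonds, by bond order is meant the Wiberg bond order in the IAO basis, by charge the IAO charge.

Where do the two new contacts stand on the way up? The calculation gives a point on the climb: 25% into the stretch of the path in which the bonds change, the electronic energy at B3LYP-D3(BJ)/def2-SVP in the gas phase stands at 38.5 kcal/mol above the complex of the two partners; C2-C3 is 1.92 Å long (bond order 0.41), O5-C1 is 2.64 Å long (0.04).

How high is the top? The calculation gives a barrier of 42.1 kcal/mol in electronic energy above the complex of the two partners at B3LYP-D3(BJ)/def2-SVP in the gas phase. Beside it stands a barrier of 37.3 kcal/mol in electronic energy above the complex of the two partners at ωB97M-V/def2-TZVP//B3LYP-D3(BJ)/def2-SVP in the gas phase. On the height, the blind forecast of 31.0 kcal/mol for the barrier in electronic energy above the complex of the two partners at B3LYP-D3(BJ)/def2-SVP in the gas phase came out 11.1 kcal/mol too low.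

Where along the path does that top lie? The transition state comes at 42% of the stretch of the path in which the bonds change. On its position, the blind forecast that the transition state would be central holds: judged by how far the bond changes have come, the transition state is central.

What remains to look at is the closing of the ring at the oxygen end. Near the end of the stretch the calculation gives this state of the ring: 99% into the stretch of the path in which the bonds change, the electronic energy at B3LYP-D3(BJ)/def2-SVP in the gas phase stands at 23.9 kcal/mol above the complex of the two partners; C2-C3 is 1.53 Å long (bond order 0.92), O5-C1 is 1.61 Å long (0.73).

Do the two new bonds change one after the other? On the sequence, the blind forecast that C2-C3 would change before O5-C1 along the path holds: along the path O5-C1 lags behind C2-C3.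

Is the passage then divided? On the shape of the path, the forecast that the path would run in two stages does not hold: the path runs in one stage.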